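Propene and an ynamine, an alkyne whose inner carbon bears a methylamino group and whose outer carbon is terminal, combine to a diene that carries the amino group: `C=[CH:9]C.CN[C:4]#[CH:6]>>C=[C:9](C)[C:4](NC)=[CH2:6]`. In the drawing C6-H9 forms, C4-C9 forms and C9-H9 breaks, and the reacting atoms make a ring of four atoms at the transition state. Where the path begins, the two partners lie side by side in one complex.

The Wiberg bond orders (IAO basis, at B3LYP-D3(BJ)/def2-SVP) of the bonds that change, each at the reactant end of the path, at the transition state and at the product end: C6-H9 0.00, 0.05, 0.96; C4-C9 0.00, 0.59, 1.02; C9-H9 0.94, 0.48, 0.00; C4-C6 2.74, 1.76, 1.75. C4-C9 joins the methyl-bearing vinylic carbon of propene to the amino-bearing alkyne carbon, while C6-H9 ends at the terminal alkyne carbon; among the bonds that form or break the one furthest along at the transition state is C4-C9, which forms, at 58% of its change in bond order; the one least far along is C6-H9, which forms, at 6%. The transition state has a single imaginary frequency of 721i cm-1; of the stretching of the three forming and breaking bonds in that mode C6-H9 makes up the largest share, 47%.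

The IAO charges on the named atoms, at B3LYP-D3(BJ)/def2-SVP, in e, again at the reactant end of the path, the transition state and the product end: H9 0.14, 0.30, 0.14; C9 -0.10, -0.05, 0.02; C4 0.05, 0.02, 0.11; C6 -0.32, -0.49, -0.41. H9 is the vinylic hydrogen on the central carbon of propene, bonded to C9 in the reactant drawing and to C6 in the product drawing; at the transition state H9 is more positive than at the reactant end of the path, by 0.16 e, and than at the product end, by 0.16 e. C6 is the terminal carbon of the alkyne, next to C4 and two bonds away from the nitrogen of the methylamino group; on the way to the transition state C6 has become more negative by 0.17 e: the largest such shift among the named atoms. Reactant end of the path, transition state, product end: in that order, the sum of the Wiberg orders of the changing bonds that end at one atom: H9 (C6-H9 and C9-H9): 0.94, 0.53, 0.96, the transition state's the lowest of the three; C6 (C6-H9 and C4-C6): 2.74, 1.81, 2.71, the transition state's the lowest of the three. Where a labelled carbon or hydrogen atom with two or more changing bonds is more positive at the transition state than at either end of the path, the sum of these bonds' orders is lowest at the transition state, by 0.10 or more against both ends, in 84 of every 100 such atoms in the steps computed for this set as this one was, neither lowest nor highest by that much in 15, and highest in 1; H9 belongs to the 84 with the lowest sum at the transition state. For the passage of H9 across the ring of four atoms the calculation gives a barrier of 69.0 kcal/mol in electronic energy above the separated molecules at ωB97M-V/def2-TZVP//B3LYP-D3(BJ)/def2-SVP in the gas phase.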